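On the left of the board we draw `C[C:3](=O)[O:12]N[C:13](N)=[CH2:14]>>C[C:3](=O)[CH2:14][C:13]1(N)N[O:12]1`, and on the right `O=[C:6]1[CH:7]=[CH:2][CH2:4][NH:8]1>>[O-][C:6]1=[CH:7][CH2:2][CH:4]=[NH+:8]1`. How do the barrier of the acetyl shift from oxygen to carbon and the barrier of the hydrogen shift from carbon to carbon in the five-membered lactam stand to each other in electronic energy, and how do they stand in free energy?

We take the first reaction and read its reactant, `C[C:3](=O)[O:12]N[C:13](N)=[CH2:14]`, atom by atom. A methyl group sits on the carbonyl carbon C3, and C3 is tied through the single-bonded oxygen O12 to a nitrogen that carries one hydrogen. We have an acetyl group held on oxygen, then, with an oxygen-nitrogen bond right next to it. The nitrogen is bonded to C13, and C13 bears an amino group and a double bond to the terminal methylene carbon C14. Now the product, `C[C:3](=O)[CH2:14][C:13]1(N)N[O:12]1`. C3-O12 breaks and C3-C14 forms: the acetyl group leaves the oxygen and lands on the methylene carbon. At the end C3 is the carbonyl carbon of a methyl ketone, and C14 is a methylene link between C3 and C13. C13-O12 forms, and C13-C14 drops to a single bond. Two bonds form and one breaks. The oxygen-nitrogen bond is drawn on both sides of the arrow, and the new bond from the oxygen to the carbon closes a ring around it. The product holds a three-membered ring of one carbon, one nitrogen and one oxygen, which was not there at the start, and the ring carbon still carries the amino group. C3, O12, C13 and C14 are the reacting atoms, and at the transition state they form a ring of four atoms. All eight hydrogens, three on the methyl group, two on C14, two on the amino group and one on the nitrogen next to O12, sit on the same atoms at the start and at the end.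

The second reaction starts from `O=[C:6]1[CH:7]=[CH:2][CH2:4][NH:8]1`, a five-membered ring. Going round it we meet the carbonyl carbon C6, the two alkene carbons C7 and C2, the methylene carbon C4 and the nitrogen N8, which carries a hydrogen and closes the ring back to C6. It is an unsaturated lactam. One of the two hydrogens on C4 is named H4. On the way to the product, `[O-][C:6]1=[CH:7][CH2:2][CH:4]=[NH+:8]1`, C4-H4 breaks and C2-H4 forms: the hydrogen moves from one ring carbon to its neighbour. One bond forms and one breaks. C2-C7 drops to a single bond, C6-C7 rises to a double bond, and N8-C4 rises to a double bond. C2 is now the methylene carbon of the ring, and C4 keeps one hydrogen. The oxygen on C6, drawn with a double bond at the start, is drawn with a single bond and a negative formal charge at the end, and N8 carries a positive formal charge. The ring itself is five-membered on both sides of the arrow.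

Side by side, each of the two is a rearrangement inside one molecule: something leaves one atom and arrives at another, and double bonds are redrawn around it. What migrates differs: an acetyl group, through its carbonyl carbon, in the first reaction, and a single hydrogen in the second reaction. The first reaction starts as an open chain and ends with a ring; the second reaction has its ring from start to end. The first reaction is drawn without formal charges on either side; the second reaction ends with two. The groups and the count of hydrogens differ as well. From the lists of changing bonds we read that in the second reaction a hydrogen is among the atoms whose bonds form or break, in the first reaction none is; both start from one molecule and end as one.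

Each barrier is counted from the minimum at the reactant end of the path; all stand at ωB97M-V/def2-TZVP on geometries from B3LYP-D3(BJ)/def2-SVP in the gas phase. Temperature 298.15 K; zero-point and thermal terms from a frequency calculation at B3LYP-D3(BJ)/def2-SVP. The first reaction's barrier in kcal/mol: electronic energy 48.8; with zero-point energy 48.3; enthalpy 47.4; free energy (harmonic, 1 atm) 50.5; free energy (low modes after Grimme, 1 M) 49.6. From electronic energy to free energy, the second reaction's barrier in kcal/mol reads 48.2 (electronic energy), 45.2 (zero-point energy added), 44.9 (enthalpy), 45.4 (free energy, harmonic, 1 atm), 45.4 (free energy, low modes after Grimme, 1 M). Each drawing has one molecule on the left of its arrow. Moving the standard state from 1 atm to 1 M leaves both free-energy barriers as they are: in each reaction one species goes in and one saddle point comes out. Apart from the standard state, the last step moves the first reaction's barrier by -0.9 and the second's by 0.0 kcal/mol: the low modes' treatment after Grimme.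

For the acetyl shift and the hydrogen shift the calculation finds that zero-point energy shifts the second reaction's barrier by -3.0 and the first reaction's by -0.5 kcal/mol; 2.5 kcal/mol lies between the two steps, and the lower one is the second reaction's. Counting bonds to hydrogen off the drawings gives eight in the acetyl compound and five in the lactam. In the computed spectra, above 2,500 cm-1 the first reaction has eight modes in the reactant and eight at the saddle point, the second five and four; in both the first count equals the number of bonds to hydrogen atoms. C4-H4 breaks in the lactam, and it is one of the five bonds to hydrogen counted there. Split up by the calculation, the modes above 2,500 cm-1 move the first reaction's barrier by -0.5 and the second's by -4.0 kcal/mol: the second reaction's part is the lower by 3.5 kcal/mol; all other modes together move the first's by 0.0 and the second's by +1.0 kcal/mol. Computed for our pair, the zero-point step is the lower where a hydrogen is among the atoms whose bonds form or break, as in 79 of 100 pairs of this kind. The modes above 2,500 cm-1 are the stretches of the bonds to hydrogen; in the second reaction the hydrogen whose bond breaks has no such stretch at the saddle point, and that stretch's zero-point energy comes off the barrier. Next we place the acetyl shift beside its relatives: among the 2,894 reactions from one molecule with no hydrogen among the atoms whose bonds form or break, whose changing bonds close a ring of four, the zero-point step has a median of -1.9 and its first and last tenth at -3.3 and -0.8 kcal/mol: the first reaction's, -0.5 kcal/mol, lies above the last. The hydrogen shift has relatives too: among the 830 reactions from one molecule, where a hydrogen goes from carbon to carbon, the zero-point step has a median of -3.7 and its first and last tenth at -5.2 and -2.7 kcal/mol: the second reaction's, -3.0 kcal/mol, lies between these two tenths. Back to the acetyl shift and the hydrogen shift on our board: the two barriers, within 1.0 kcal/mol of each other in electronic energy, lie 4.2 kcal/mol apart in free energy (low modes after Grimme, 1 M), the first reaction's the higher.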